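I start from the drawings. The reactant is `C[NH:4][NH:9][C:1](C)(O)[CH3:3]`. C1 carries a hydroxyl group, two methyl groups and the nitrogen N9. One of those methyl groups is C3. N9 is bonded onward to N4, and N4 holds the hydrogen H4 and a methyl group of its own.

Now the products: `C/[N:4]=[NH+:9]\[C-:1](C)O` and `[CH4:3]`. The small one is methane, built from C3 and H4. I read the changes off one at a time. C1-C3 breaks. N4-H4 breaks. C3-H4 forms. What stays behind is drawn with a negative formal charge on C1, a positive one on N9, and a double bond between N4 and N9. One molecule goes in, two come out.

I want numbers for the saddle point and have run nothing on this molecule yet. What can I lean on? Relatives.

What makes these reactions one class: C3-H4 forms, C1-C3 and N4-H4 break, and C1-N9 changes its bond order; one reactant molecule; the RGD1 data set, computed anew at B3LYP-D3(BJ)/def2-SVP. Nothing else is shared by rule. The numbers of the class are counted over 30 of the reactions of this class from the RGD1 data set that we have computed anew, each with a path of our own that joins its two ends.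

Lengths come ahead of energies. How stretched is the breaking carbon-carbon bond among the relatives? The count gives a median C1-C3 length of 2.46 Å at the transition states of the class. For the bond to hydrogen that has to go, I find a median N4-H4 length of 1.27 Å, and beside it a 10th-percentile N4-H4 length of 1.21 Å. For the new bond to hydrogen I have only the bottom edge of the spread, a 10th-percentile C3-H4 length of 1.32 Å.

What does that say for my molecule? I take the three bonds in turn. For the new bond, the class card's estimate of 1.44 Å for C3-H4 at the transition state, made without this reaction, came out exactly right. For the carbon-carbon bond, the class card's estimate of 2.46 Å for C1-C3 at the transition state, made without this reaction, came out 0.10 Å too short. For the nitrogen end, the class card's estimate of 1.26 Å for N4-H4 at the transition state, made without this reaction, came out 0.02 Å too short. The optimised saddle point itself has 1.44 Å for C3-H4 and 2.56 Å for C1-C3 and 1.28 Å for N4-H4 at the transition state.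

Lengths alone do not tell me how far a bond has changed. For that I need bond orders, and the bond orders are of Wiberg's kind, in the IAO basis, at B3LYP-D3(BJ)/def2-SVP. Which of the bonds at C3 has moved further? By that measure, at the transition state, C1-C3 is further along than C3-H4. And against the other breaking bond, at the transition state, N4-H4 is less advanced than C1-C3. Where does the saddle point lie along the path? By the same count, the saddle point is central.

Now the energies. I state the convention once: what follows is electronic energy at ωB97M-V/def2-TZVP on geometries from B3LYP-D3(BJ)/def2-SVP in the gas phase wherever nothing else is named, with each barrier counted from the minimum at the reactant end of the path.

How high do the relatives sit? My anchor is a median barrier of the class of 74.1 kcal/mol in electronic energy above the minimum at the reactant end of the path. The upper edge of the spread is a 90th-percentile barrier of the class of 92.6 kcal/mol.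

How does that turn into a figure for this molecule? Stated at once with its outcome, the class card's estimate of 74.3 kcal/mol for the barrier in electronic energy above the minimum at the reactant end of the path at ωB97M-V/def2-TZVP//B3LYP-D3(BJ)/def2-SVP in the gas phase, made without this reaction, came out 1.7 kcal/mol too high. How much trust does such a figure earn among the relatives themselves? The test of that is a mean absolute error of 8.5 kcal/mol for the card's own estimate of the barrier in electronic energy (the median of the other members), each member left out in turn.

Last, this molecule's own path. The methane loss has a barrier of 72.6 kcal/mol in electronic energy above the minimum at the reactant end of the path at ωB97M-V/def2-TZVP//B3LYP-D3(BJ)/def2-SVP in the gas phase. And what stands at the far end, with methane and the charged fragment apart from the reactant form? There the computed path ends with a reaction energy of 37.0 kcal/mol in electronic energy between the minima at the two ends of the path at ωB97M-V/def2-TZVP//B3LYP-D3(BJ)/def2-SVP in the gas phase.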